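The bonds at issue in `CC(C)(C)[S@H+:8][SiH2-:2]>>CC(C)(C)[S:8][SiH3:2]` are Si2-H8, which forms, and S8-H8, which breaks. The step drawn here, read from left to right, is a shift of a hydrogen from sulfur to silicon in the Lewis adduct of a silylene with a single thiol molecule, the second half of the insertion into the S-H bond, computed in the gas phase. In the reactant, `CC(C)(C)[S@H+:8][SiH2-:2]`, S8 is a three-coordinate sulfur with a formal positive charge, and its substituents are a tert-butyl group, H8 and Si2. Si2 bears a formal negative charge, and its neighbours are S8 and two hydrogens. The two formal charges therefore stand on adjacent, directly bonded atoms. The tert-butyl group is joined to S8 through its quaternary carbon, which carries three methyl groups. The product, `CC(C)(C)[S:8][SiH3:2]`, is a neutral molecule: the new Si2-H8 bond gives Si2 three hydrogens, S8 now bears the tert-butyl group and Si2 alone, and both formal charges are gone. Geometries from B3LYP-D3(BJ)/def2-SVP; on them electronic energies in the gas phase, barriers from the reactant at its lowest located minimum. +0.5 kcal/mol: by so much this step's barrier moves from B3LYP/def2-SVP, 17.9 kcal/mol, to B3LYP-D3(BJ)/def2-SVP, 18.4 kcal/mol. The median move among 141 steps of its class computed alike is +0.7 kcal/mol; eight of ten moves range from -0.7 kcal/mol to +2.0 kcal/mol: this step lies inside that span. The class's median move, +0.7 kcal/mol, is smaller than the allowance, so it is the allowance that counts; take what B3LYP/def2-SVP gives for the barrier of a next step computed alike, add the class's median, and the result estimates the B3LYP-D3(BJ)/def2-SVP barrier within an allowance of 1.4 kcal/mol: it held in eight of ten or more of these steps. The bare distance between this step's two barriers is 0.5 kcal/mol; the median puts the sum at 18.6 kcal/mol, a distance of 0.2 kcal/mol: within the allowance. This step is one of the 141 steps counted.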